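The first thing the forecaster looked at was the ring nitrogen in `Cc1cc(-c2ccc([N+](=O)[O-])cc2)c[c:5]([N:7]=[N+:1]=[N-:6])[n:9]1>>Cc1cc(-c2ccc([N+](=O)[O-])cc2)c[c:5]2[n:7][n:1][n:6][n:9]12`. As drawn, from left to right, this step is an azide-tetrazole ring closure. What can be read off the drawing? C5 carries the azide chain N7, N1, N6, and N9 is its neighbour in the ring. A methyl group stands on the other carbon beside N9, and a nitrophenyl group stands on the ring carbon across from N9. As drawn, N9-N6 forms. The product carries a five-membered ring fused to the six-membered one.

The forecaster reasoned that N9 should attack with its in-plane lone pair, and that N6 should be the electrophilic end of the azide. The forecaster pictured a pericyclic closure. It expected the ring to give up some stabilization on being locked into the bicyclic system, and it expected a cost for bending the azide out of its linear arrangement. The methyl group should raise the nucleophilicity of N9 slightly. The nitrophenyl group was thought to drain density from N9 and to make the closure a little harder. From all this the forecaster concluded with a firm figure for the barrier. At the saddle point the two nitrogens should be only beginning to interact, with the azide partly bent. The forecaster inferred a firm separation from that picture. The forecaster judged bond formation to be roughly midway in geometric terms and the reorganization of electrons concerted, and it concluded that the transition state would be central.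

What has to be known first? Is there one pass or several? The path has a single stage. A height means nothing until its convention is fixed. Unless something else is named, barriers are counted from the reactant at its lowest located minimum and given in electronic energy, in the gas phase, at ωB97M-V/def2-TZVP//B3LYP-D3(BJ)/def2-SVP. How high is the pass, then? The calculation arrives at a 19.8 kcal/mol barrier at ωB97M-V/def2-TZVP//B3LYP-D3(BJ)/def2-SVP in the gas phase, in electronic energy, above the reactant at its lowest located minimum. The blind forecast of 24.0 kcal/mol for the barrier in electronic energy above the reactant at its lowest located minimum at ωB97M-V/def2-TZVP//B3LYP-D3(BJ)/def2-SVP in the gas phase lies 4.2 kcal/mol over the calculated value. And what does the closure yield at its far end? The calculation assigns the step a -5.2 kcal/mol reaction energy at ωB97M-V/def2-TZVP//B3LYP-D3(BJ)/def2-SVP in the gas phase, in electronic energy, between the reactant and the product, each at its lowest located minimum.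

Next comes the geometry of the pass. How long is the forming contact there? The optimised structure has N9-N6 measuring 1.99 Å at the transition state. The forecast of 2.00 Å for N9-N6 is 0.01 Å longer than the calculated value and counts as a hit. The closed product then has N9-N6 measuring 1.35 Å at the product end of the path.

A distance alone leaves open how far the electrons have moved, and that needs its own measure. Bond orders are Wiberg bond orders in the IAO basis and charges are IAO charges, at B3LYP-D3(BJ)/def2-SVP. The saddle point shows a bond order of 0.44 for N9-N6 at the transition state, and N9-N6 has covered 36% of the way to its product bond order. The azide chain needs checking as well: the same structure carries a bond order of 1.18 for C5-N7 beside a bond order of 2.10 for N1-N6. What do the two ends of the new bond carry? The ring end has -0.33 e on N9 at the reactant end of the path and -0.20 e on N9 at the transition state. The azide end has -0.13 e on N6 at the reactant end of the path and -0.08 e on N6 at the transition state. Where, then, does the saddle point stand along the path? The blind forecast that the transition state would be central does not hold: the saddle point is early.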